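`[H]/N=[C:1](/N)[CH:9](C)[C:6](O)=[O:2]`

Two bonds carry this step: C1-O2 forms and C9-C1 breaks. In the starting acid `[H]/N=[C:1](/N)[CH:9](C)[C:6](O)=[O:2]`, the amidine carbon C1 hangs on C9, the carbon that also bears a methyl group and the carboxyl carbon C6. O2 is the carbonyl oxygen of that carboxyl group. In the product `[H]/N=[C:1](/N)[O:2]/[C:6](O)=[CH:9]/C`, C1 has left C9 and is attached to O2. The drawn structures show what the rest of the skeleton does in the same step: C9-C6 rises to a double bond and C6-O2 drops to a single bond. So the amidine group migrates from carbon to oxygen across the C9-C6-O2 unit, and what was an acid is now drawn as an enol-type carbon-carbon double bond with two oxygens on C6.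

At the saddle point the reacting atoms C1, C9, C6 and O2 form a ring of four atoms. That saddle point, and the minima on either side of it, were optimised at B3LYP-D3(BJ)/def2-SVP in the gas phase. The other levels are single points on those same geometries.

For someone who wants to use such a number, two questions are open. How high is the barrier for this migration? And how much does the answer depend on the level named beside it?

A word on conventions comes before any energy: what follows is electronic energy at B3LYP-D3(BJ)/def2-SVP in the gas phase wherever nothing else is named, with each barrier counted from the minimum at the reactant end of the path.

The shifts come next, each taken from the level of the geometries. For the level that has the same name minus the dispersion term, in electronic energy in the gas phase, the change from B3LYP-D3(BJ)/def2-SVP to B3LYP/def2-SVP//B3LYP-D3(BJ)/def2-SVP moves the barrier, counted from the minimum at the reactant end of the path, by 0.6 kcal/mol, which counts as about the same. For the third level, in electronic energy in the gas phase, the change from B3LYP-D3(BJ)/def2-SVP to M06-2X/def2-TZVP//B3LYP-D3(BJ)/def2-SVP raises the barrier, counted from the minimum at the reactant end of the path, by 5.0 kcal/mol.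

Now the barriers themselves, in that order of levels: on the geometries optimised at B3LYP-D3(BJ)/def2-SVP, the saddle point's and those of the minima on both sides, the barrier in electronic energy above the minimum at the reactant end of the path in the gas phase comes to 74.9 kcal/mol at B3LYP-D3(BJ)/def2-SVP, 74.3 kcal/mol at B3LYP/def2-SVP and 79.9 kcal/mol at M06-2X/def2-TZVP.

What remains is the energy of the product side against the starting acid. At the geometries' own level the calculation finds a 24.3 kcal/mol reaction energy in electronic energy between the minima at the two ends of the path at B3LYP-D3(BJ)/def2-SVP in the gas phase. The second level has a 22.4 kcal/mol reaction energy in electronic energy between the minima at the two ends of the path at B3LYP/def2-SVP//B3LYP-D3(BJ)/def2-SVP in the gas phase. The third comes out with a 22.2 kcal/mol reaction energy in electronic energy between the minima at the two ends of the path at M06-2X/def2-TZVP//B3LYP-D3(BJ)/def2-SVP in the gas phase.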